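Which bonds does the step `[CH:6]#[N+:8][CH2-:7].CC(C)(C)C(=O)[CH:1]=[CH2:4]>>CC(C)(C)C(=O)[C@@H:1]1[CH2:7][N:8]=[CH:6][CH2:4]1` make and break, and what stands on each of its sides?

The step drawn here, read from left to right, is a 1,3-dipolar cycloaddition of a nitrile ylide to an alkene.

Two bonds have to be made, C6-C4 and C7-C1, each a new bond between two carbon atoms. No bond between two atoms is lost outright: C4-C1 drops to a single bond, and the carbon-nitrogen triple bond of the ylide appears in the product as a carbon-nitrogen double bond. The left side holds two molecules. The ylide is a chain of three heavy atoms: C6 at one end carries one hydrogen, N8 in the middle carries a formal positive charge, and C7 at the other end is a methylene carbon with a formal negative charge. The alkene is also a ketone, with a tert-butyl group on the far side of its carbonyl carbon. Its C4 is the terminal methylene end, and its C1 carries one hydrogen and the carbonyl group. The right side holds one neutral molecule, built on a five-membered ring of four carbons and one nitrogen. The ring runs C1, C7, N8, C6, C4. C1 is drawn as a stereocentre, and the formal charges on N8 and C7 are gone.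

Throughout this class two molecules become one; each reaction energy is the difference between the separate, relaxed molecules of the two sides: what the product side has, less what the reactant side has; the geometries, the harmonic frequencies and the energies all come from one level, B3LYP-D3(BJ)/def2-SVP in the gas phase; each species counts as an ideal gas at 1 atm, 298.15 K. This step has an electronic reaction energy of -70.4 kcal/mol; in free energy it stands at -51.4 kcal/mol: a correction of +19.0 kcal/mol. By itself the entropy term is +14.1 kcal/mol: of two molecules' translation and rotation only one molecule's is left in the product; beside the entropy term stands +4.9 kcal/mol of zero-point energy and thermal enthalpy. Taking every class together, over 22,021 computed steps in which two molecules become one, none larger than 28 non-hydrogen atoms, the corrections have their median at +18.1 kcal/mol; +16.1 kcal/mol to +19.7 kcal/mol holds four in five; a step of an unknown class can go by this: add 18.1 kcal/mol to its electronic reaction energy, give or take 2.0 kcal/mol. That count is mostly of cycloadditions, though, and a whole class of any kind can lie outside its margin, often at about 15 kcal/mol. Set apart as this class, 262 counted steps show a median correction of +19.4 kcal/mol, with +18.3 kcal/mol to +20.3 kcal/mol for four in five; the step told here stands inside that range. Knowing the class sharpens the estimate: add 19.4 kcal/mol to the electronic reaction energy of a further step to reach the one in free energy, margin 1.1 kcal/mol, as far as that range reaches from the median; what the margin covers is the correction's spread, not the error of a reaction energy. Worked on this step, the rule by the count of molecules gives -52.3 kcal/mol; computed: -51.4 kcal/mol; 0.9 kcal/mol apart, inside the count's margin of 2.0 kcal/mol. By the class's rule the estimate is -70.4 kcal/mol plus 19.4 kcal/mol, or -51.0 kcal/mol: a gap of 0.4 kcal/mol to the computed -51.4 kcal/mol, inside that rule's margin of 1.1 kcal/mol; here the class's rule comes nearer.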